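For the reaction `Br[C:4]#[N+:5][O-:9].C=CCOC(=O)[CH:6]=[CH2:1]>>C=CCOC(=O)[C@@H:6]1[O:9][N:5]=[C:4](Br)[CH2:1]1`, which bonds are made and broken, and how high is the barrier of the step?

Two bonds have to be made: C4-C1 and O9-C6. No bond breaks. C1-C6 drops to a single bond, and C4-N5 is a triple bond in the nitrile oxide and a double bond in the product.

The nitrile oxide reads as a chain: bromine on C4, C4 triple-bonded to N5, N5 single-bonded to O9. As drawn, N5 carries a formal positive charge and O9 a formal negative charge. C4 and O9 are the two ends of this three-atom unit, and these ends are the atoms that take up the new bonds.

In allyl acrylate the reacting double bond is C1-C6, the one joined to the ester carbonyl. C1 is the methylene end, and C6 is the carbon that bears the ester group. The molecule holds a second double bond, in the allyl group, and it stands unchanged in the product.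

Two pairings of the ends are possible, and the drawn product has one of them: C4 joins the methylene end C1, and O9 joins C6, the ester-bearing carbon. Closing both bonds gives an isoxazoline, a ring of five atoms running O9, N5, C4, C1, C6 and back to O9. In this product the formal charges are gone. Bromine stays on C4, C1 is a ring methylene, and C6, now a stereocentre, carries its hydrogen and the ester group.

Both new bonds belong to the same step. At the computed saddle point the ester carbonyl is s-cis to the reacting double bond, and the reacting atoms form a ring of five atoms.

Each number in a solvent rests on single points at the gas-phase geometries, in electronic energy at B3LYP-D3(BJ)/def2-SVP, and is set against the gas phase; the barrier is counted from the complex of the two partners; up to 0.5 kcal/mol counts as about the same.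

For this saddle point the calculation gives a barrier of 9.7 kcal/mol in the gas phase.

Acetonitrile lowers the barrier by 0.1 kcal/mol in the conductor-like model and lowers it by 0.6 kcal/mol in SMD: the first counts as about the same as in the gas phase.

Toluene leaves the barrier unchanged to the tenth of a kcal/mol in the conductor-like model and lowers it by 0.2 kcal/mol in SMD: both count as about the same as in the gas phase.

Acetonitrile and toluene leave the barrier about where the other does, 0.1 kcal/mol apart, both in the conductor-like model.

Charges are IAO charges.

The labelled atoms are C4, which bears the bromine, N5 and O9 of the nitrile oxide, and the alkene carbons C1 and C6, the methylene end and the ester-bearing carbon; at them C4-C1 and O9-C6 form, C1-C6 drops to a single bond, and C4-N5 goes from triple to double as drawn.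

Signs aside, the labelled atoms bear 0.18 e less charge at the transition state than at the reactant end of the path.

In every 100 steps computed alike whose labelled atoms bear over 0.10 e less charge, signs aside, at the transition state, acetonitrile in the conductor-like model lowers the barrier in 31, raises it in 34 and leaves it about the same in 35: this step belongs to the 35 with about the same barrier; in SMD acetonitrile lowers this step's barrier.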